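The step as drawn is `[C@H]1([C@@H](O)[C@@H]([C@H]([C@@H](O1)CO)Sc1c(OC[CH:2]=[CH2:1])[c:7]cc(C)n1)O)OC>>S([C@@H]1[C@H]([C@@H]([C@@H](OC)O[C@H]1CO)O)O)c1nc(c[c:7]2c1OC[CH:2][CH2:1]2)C`. C7 is a carbon of a pyridine ring and carries the unpaired electron. One ring neighbour of C7 bears a hydrogen, and the other bears the oxygen of the allyl ether. Further round the ring, a sulfur links the pyridine to a sugar ring with a methoxy group, and a methyl group sits on the ring carbon on the far side of the nitrogen. From the ether oxygen, a methylene group links to C2, which is double-bonded to the terminal carbon C1. C1 carries two hydrogens, and C2 carries one. One bond forms, C1-C7, and none breaks. C1-C2 falls to a single bond, and in the product the unpaired electron sits on C2. The drawing shows a closure of a six-membered ring by an aryl radical on an allyl group.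

How close are C1 and C7 in the transition structure? How much has the double bond stretched there? In the reactant, the calculation returns a C1-C2 distance of 1.32 Å at the reactant end of the path. For the forming bond, the saddle point shows C1-C7 at 2.31 Å in the transition structure, alongside C1-C2 measuring 1.35 Å at the saddle point. The closed ring has C1-C7 measuring 1.51 Å at the path's end, alongside C1-C2 measuring 1.48 Å at the path's end.

How high is the barrier, and how do the two sides compare? For the energies, barriers count from the reactant-side minimum, as gas-phase electronic energy. OrbMol v2 (a neural network potential) produced both energies and geometries. The ring closure has a 6.8 kcal/mol barrier. The balance of the step is a -38.6 kcal/mol reaction energy from one end of the path to the other. The path was followed from a single starting conformer. The potential aims to copy ωB97M-V in def2-TZVPD.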